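What did the forecaster think first, looking at `C1[C@H]([N:7](CCCNC(=O)c2cc(ccc2O)C)[C@@H]2[C@H](C1)CCCC2)C.[CH3:6][Br:4]>>Cc1ccc(O)c(C(=O)NCCC[N@@+:7]2([CH3:6])[C@H](C)CC[C@@H]3CCCC[C@@H]32)c1.[Br-:4]`? It reasoned that the lone pair of the ring nitrogen N7 would attack C6 from the back while bromide left. The forecaster argued that two neutral molecules would become a cation and an anion here, and it reasoned that this would push the barrier up.

What about N7 itself? The forecaster judged it a fairly strong nucleophile, since three alkyl groups should feed it electron density. It expected the two branched ring carbons beside N7 to raise the barrier somewhat and to keep the forming bond a little long.

And what pulls the other way? The forecaster pictured the flexible tether folding back, so that the amide hydrogen and perhaps the phenol hydrogen could reach the departing bromine. It reasoned that such contacts would ease the growing negative charge and lower the barrier. It expected attraction between the large substrate and the bromomethane to lower the barrier as well. From this balance the forecaster inferred a barrier height.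

Then the two lengths. It expected the carbon-bromine bond to be stretched beyond its normal length, because the charge on the bromine should find stabilisation only then. It reasoned that the forming N7-C6 bond would be longer than a finished bond, yet it expected that bond to be clearly engaged.

Now you can turn to the calculation.

The step is a halide displacement at carbon by a tertiary amine.

Behind geometries and energies stands OrbMol v2, a neural network potential.

Barriers start from the separate molecules, in gas-phase electronic energy, except where stated.

How high is the climb? The calculation yields a 25.6 kcal/mol barrier. The blind forecast of 14.0 kcal/mol for the barrier turned out 11.6 kcal/mol too low. A single initial conformer stands behind the barrier.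

What shape does the saddle point have? The computed structure shows an angle N7-C6-Br4 of 177° in the transition structure.

GFN2-xTB provided charges and Wiberg bond orders. For the two bonds that change, you read an N7-C6 bond order of 0.35 at the saddle and a C6-Br4 bond order of 0.59.

Where has the charge gone? The substrate has given up charge at the saddle point, and the bromomethane has taken up charge at the transition state.

Now the lengths, beginning with the bond that breaks. You meet C6-Br4 at 1.95 Å at the path's reactant end. Then comes C6-Br4 at 2.44 Å at the transition state. The forecast of 2.50 Å for C6-Br4 turned out 0.06 Å too long.

The bond that forms comes next, with N7-C6 of length 1.50 Å in the path's last minimum. Set beside that, you have N7-C6 of length 2.03 Å at the saddle point. The forecast of 2.10 Å for N7-C6 lay 0.07 Å too long. The potential imitates ωB97M-V in def2-TZVPD.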